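`CC[N:7](/[CH:4]=[N:6]/c1cccc([N+](=O)[O-])c1)[C:8](C)=O`

As a synthetic chemist I start with the left-hand structure. The acetyl group sits on N7, and N7 also carries an ethyl group and C4. C4 is a carbon with one hydrogen on it, double-bonded to N6, and N6 carries a phenyl ring with a nitro group in the meta position. So the carbonyl carbon C8 hangs on one nitrogen, while the other nitrogen holds just the aryl group and that double bond. The reaction as drawn is `CC[N:7](/[CH:4]=[N:6]/c1cccc([N+](=O)[O-])c1)[C:8](C)=O>>CC/[N:7]=[CH:4]/[N:6](c1cccc([N+](=O)[O-])c1)[C:8](C)=O`.

As drawn, from left to right, this step is a 1,3-shift of an acyl group between the two nitrogens of an amidine.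

Reading the two sides against each other, the ethyl group stays on N7 and the aryl group stays on N6. The acetyl group changes nitrogen: C8-N6 forms and C8-N7 breaks. N7-C4 rises to a double bond and C4-N6 drops to a single bond. The nitro group and its ring carry no drawn change.

Two questions are open. How high is the saddle point for this move? And how far does that number differ from one level of theory to another? A barrier in a paper always comes with the name of a level, and I want to see how much hangs on that name for this one saddle point.

The saddle point and the minima on both sides were optimised at B3LYP-D3(BJ)/def2-SVP, and every other level here is a single point on those geometries. The setting, unless another is named: electronic energy, B3LYP-D3(BJ)/def2-SVP, the gas phase, with a barrier measured from the reactant at its lowest located minimum.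

I take the differences ahead of the barriers themselves. To begin, going from B3LYP-D3(BJ)/def2-SVP to PBE0-D3(BJ)/def2-TZVP//B3LYP-D3(BJ)/def2-SVP, in electronic energy in the gas phase, moves the barrier, counted from the reactant at its lowest located minimum, by 0.4 kcal/mol: the two values count as about the same. Next, going from B3LYP-D3(BJ)/def2-SVP to ωB97X-D/6-311+G(d,p)//B3LYP-D3(BJ)/def2-SVP, in electronic energy in the gas phase, raises the barrier, counted from the reactant at its lowest located minimum, by 1.3 kcal/mol. Then, going from B3LYP-D3(BJ)/def2-SVP to ωB97X-D/def2-SVP//B3LYP-D3(BJ)/def2-SVP, in electronic energy in the gas phase, moves the barrier, counted from the reactant at its lowest located minimum, by 0.9 kcal/mol: the two values count as about the same. The remaining case: going from B3LYP-D3(BJ)/def2-SVP to ωB97X-D/def2-TZVP//B3LYP-D3(BJ)/def2-SVP, in electronic energy in the gas phase, raises the barrier, counted from the reactant at its lowest located minimum, by 1.6 kcal/mol.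

Now the barriers themselves, level by level. On the geometries optimised at B3LYP-D3(BJ)/def2-SVP, the saddle point's and those of the minima on both sides, the barrier in electronic energy above the reactant at its lowest located minimum in the gas phase comes to 39.1 kcal/mol at B3LYP-D3(BJ)/def2-SVP, 38.1 kcal/mol at PBE0-D3(BJ)/def2-SVP, 38.7 kcal/mol at PBE0-D3(BJ)/def2-TZVP, 40.4 kcal/mol at ωB97X-D/6-311+G(d,p), 40.0 kcal/mol at ωB97X-D/def2-SVP and 40.7 kcal/mol at ωB97X-D/def2-TZVP.

The other end of the step is the product set against the reactant, with the acetyl group on N6. The calculation gives a reaction energy that comes to 7.2 kcal/mol between the reactant and the product, each at its lowest located minimum, in electronic energy at B3LYP-D3(BJ)/def2-SVP in the gas phase. Beside it stands a reaction energy that comes to 7.5 kcal/mol between the reactant and the product, each at its lowest located minimum, in electronic energy at PBE0-D3(BJ)/def2-SVP//B3LYP-D3(BJ)/def2-SVP in the gas phase. Next comes a reaction energy that comes to 7.4 kcal/mol between the reactant and the product, each at its lowest located minimum, in electronic energy at PBE0-D3(BJ)/def2-TZVP//B3LYP-D3(BJ)/def2-SVP in the gas phase. A further single point gives a reaction energy that comes to 5.8 kcal/mol between the reactant and the product, each at its lowest located minimum, in electronic energy at ωB97X-D/6-311+G(d,p)//B3LYP-D3(BJ)/def2-SVP in the gas phase. Another gives a reaction energy that comes to 6.4 kcal/mol between the reactant and the product, each at its lowest located minimum, in electronic energy at ωB97X-D/def2-SVP//B3LYP-D3(BJ)/def2-SVP in the gas phase. The set closes with a reaction energy that comes to 6.3 kcal/mol between the reactant and the product, each at its lowest located minimum, in electronic energy at ωB97X-D/def2-TZVP//B3LYP-D3(BJ)/def2-SVP in the gas phase.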